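The forecaster could see the drawn reaction, the bonds that change, the level and the medium, and it could see none of the computed numbers. Here is that drawing: `[CH3:4][OH:1].COC(=O)c1ccc([C:8](C(F)F)=[O:3])cc1>>[CH2:4]=[O:1].COC(=O)c1ccc([C@H:8](C(F)F)[OH:3])cc1`. The step drawn here, read from left to right, is an uncatalysed transfer of two hydrogens from an alcohol to a carbonyl group. Partner A is `[CH3:4][OH:1]`, which bears H1, O1, C4 and H4, and partner B is `COC(=O)c1ccc([C:8](=[O:3])C(F)F)cc1`, which bears O3 and C8.

Reading the drawing, C4 carries O1 and three hydrogens, among them H4, and H1 sits on O1. C8 carries O3 through a double bond, along with a difluoromethyl group and a benzene ring, and that ring has a methyl ester on the carbon opposite. Two bonds form, H4-C8 and H1-O3, and two break, H4-C4 and O1-H1. C4-O1 rises to a double bond and C8-O3 drops to a single bond.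

The forecaster reasoned that an uncatalysed cyclic transfer would be costly. It argued that two bonds must stretch at once and that the hydride has to travel between two carbons. The forecaster judged the fragment made from partner A to be a poor product. The difluoromethyl group and the ester were expected to make C8 more electrophilic and to stabilise the charge arriving on O3. The forecaster concluded that these two groups should trim the barrier. Oxidising partner A was expected to cost about what reducing this ketone would pay back. The step should therefore be close to thermoneutral, and the transition state should be central. The forecaster expected H1 to be well on its way to O3 at the transition state and H4 to be in transit, with H4-C4 stretched.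

What follows is electronic energy at B3LYP-D3(BJ)/def2-TZVP on geometries from B3LYP-D3(BJ)/def2-SVP in the gas phase wherever nothing else is named, with each barrier counted from the separated molecules. For the step as drawn, the calculation has a reaction energy in electronic energy between the separate, relaxed molecules of the two sides at B3LYP-D3(BJ)/def2-TZVP//B3LYP-D3(BJ)/def2-SVP in the gas phase that comes to 4.5 kcal/mol. The height of the pass comes next. The barrier in electronic energy above the separated molecules in the gas phase, always with the saddle point and the minima on both sides as optimised at B3LYP-D3(BJ)/def2-SVP, comes to 21.5 kcal/mol at B3LYP-D3(BJ)/def2-SVP, 29.8 kcal/mol at M06-2X/6-311+G(d,p), 29.6 kcal/mol at M06-2X/def2-TZVP, 23.8 kcal/mol at PBE0-D3(BJ)/def2-TZVP and 27.4 kcal/mol at B3LYP-D3(BJ)/def2-TZVP. The blind forecast of 31.0 kcal/mol for the barrier in electronic energy above the separated molecules at B3LYP-D3(BJ)/def2-TZVP//B3LYP-D3(BJ)/def2-SVP in the gas phase came out 3.6 kcal/mol too high.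

Now the geometry, starting on the oxygen side. The optimised transition state has H1-O3 measuring 1.17 Å at the transition state, and the path ends with H1-O3 measuring 0.98 Å at the product end of the path. The blind forecast of 1.25 Å for H1-O3 at the transition state came out 0.08 Å too long, which counts as a hit. On the carbon side, the path opens with H4-C4 measuring 1.11 Å at the reactant end of the path, and the transition state has H4-C4 measuring 1.34 Å at the transition state. The forecast of 1.35 Å for H4-C4 came out 0.01 Å too long, which counts as a hit. The other two bonds show H4-C8 measuring 1.35 Å and O1-H1 measuring 1.21 Å.

Next, the electrons. The bond orders are of Wiberg's kind, in the IAO basis and the charges are IAO charges, at B3LYP-D3(BJ)/def2-SVP. Between the two molecules, the gap from the HOMO of partner A to the LUMO of partner B at B3LYP-D3(BJ)/def2-SVP, 4.6 eV, is smaller than the gap from the HOMO of partner B to the LUMO of partner A at B3LYP-D3(BJ)/def2-SVP, 9.1 eV. Partner A has given up 0.24 e of charge at the transition state, and partner B has taken up 0.24 e of charge at the transition state. On partner A, the charges include -0.16 e on C4 at the reactant end of the path and 0.01 e on C4 at the transition state. On partner B, they include 0.34 e on C8 at the reactant end of the path and 0.22 e on C8 at the transition state.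

How far has each bond come? The path runs in one stage, and along the path H1-O3 and H4-C8 change together. The bond order of H4-C8 at the transition state, 0.45, and that of H1-O3, 0.46, are about the same. The bond order of H4-C4 at the transition state, 0.47, is larger than that of O1-H1, 0.41. On average the four forming and breaking bonds stand at 52% of their change in bond order at the transition state, with a synchronicity of 0.98 at the transition state. The blind forecast that the transition state would be central holds: the transition state is central.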